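The forecaster thought first of a diene folding onto itself. I follow that thought along the drawn atoms of `C[C:5](/[C:3](O)=[CH:6]\N)=[C:9](/C)N`. C5 and C3 are already joined. C5 carries a methyl group. C3 carries the hydroxyl group. C9 carries a methyl group and an amino group. C6 carries a hydrogen and an amino group. In the product `C[C:5]12[C:3](O)([CH:6]1N)[C:9]2(C)N` two new bonds stand, C3-C9 and C5-C6. Two three-membered rings share the bond between C3 and C5.

Now the reasoning toward the guesses. The forecaster reasoned that conjugation would be given up and that two small fused rings would have to be built. It reasoned that the product should lie above the diene in energy, so the saddle point should look like the product. The forecaster expected the barrier to be set by these two costs. It thought that the amino groups could steady the radical-like carbons and would trim the climb somewhat. The forecaster argued that C9 and C3 both bear substituents, so their contact should close with difficulty. It expected C6 to reach C5 with greater ease. The forecaster pictured C5-C6 as close to bonding distance and expected C3-C9 to be still stretched.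

I commit to that and go to the geometry. I take the substituted contact. The optimised saddle point has C3-C9 at 1.52 Å at the transition state. For reference, the path closes with C3-C9 at 1.49 Å at the product end of the path. The blind forecast of 2.15 Å for C3-C9 at the transition state was 0.63 Å too long.

Next the other contact. Here the structure has C5-C6 at 2.26 Å. On this distance, the forecast of 1.72 Å for C5-C6 was 0.54 Å too short.

What moves at the saddle point? There is a single imaginary frequency of 317i cm-1, and C5-C6 makes up 98% of the stretching of the two forming bonds in the imaginary mode.

I want bond orders now. A convention comes in: by bond order is meant the Wiberg bond order in the IAO basis, by charge the IAO charge, at B3LYP-D3(BJ)/def2-SVP. With that, C3-C9 stands at 95% of its change in bond order at the transition state, and C5-C6 stands at 31% of its change in bond order. On average the two forming bonds stand at 63% of their change in bond order. That brings me to the position of the saddle point along the path. The blind forecast that the transition state would be late holds: this is a late transition state.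

Only the energies are left. A word on how I count them: what follows is electronic energy at ωB97M-V/def2-TZVP on geometries from B3LYP-D3(BJ)/def2-SVP in the gas phase wherever nothing else is named, with each barrier counted from the minimum at the reactant end of the path. Between the two ends, the calculation gives a reaction energy of 32.1 kcal/mol in electronic energy between the minima at the two ends of the path at ωB97M-V/def2-TZVP//B3LYP-D3(BJ)/def2-SVP in the gas phase. The climb to the saddle point comes out as a 66.1 kcal/mol barrier in electronic energy above the minimum at the reactant end of the path at ωB97M-V/def2-TZVP//B3LYP-D3(BJ)/def2-SVP in the gas phase. As for the height, the blind forecast of 58.0 kcal/mol for the barrier in electronic energy above the minimum at the reactant end of the path at ωB97M-V/def2-TZVP//B3LYP-D3(BJ)/def2-SVP in the gas phase was 8.1 kcal/mol too low.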